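What has to happen to the atoms in `N#Cc1cccc([CH2:7][OH:5])c1.C[C:1](C(F)(F)F)=[O:8]>>N#Cc1cccc([CH:7]=[O:5])c1.C[C@H:1](C(F)(F)F)[OH:8]`, and how high is the barrier for it?

Start with the bonds. H7-C1 and H5-O8 have to form, and H7-C7 and O5-H5 have to break, so two bonds form and two break. Now read the partners one at a time. In `N#Cc1cccc([CH2:7][OH:5])c1`, C7 is a methylene carbon on a benzene ring of six carbons, and it carries O5, which holds H5, along with H7 and one further hydrogen. A cyano group stands on the same ring, meta to C7, and no bond of that group changes. In `C[C:1](=[O:8])C(F)(F)F`, C1 carries a methyl group, a trifluoromethyl group and O8, and C1-O8 is drawn as a double bond. Neither C1 nor O8 holds a hydrogen. So the ketone is the partner that takes up hydrogen, and the alcohol is the partner that gives it up.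

Follow the two hydrogens. H7 travels from C7 to C1, and H5 travels from O5 to O8. C7 and O5 each give up a hydrogen, and C7-O5 rises to a double bond, which turns the alcohol into the aldehyde `N#Cc1cccc([CH:7]=[O:5])c1`. The remaining hydrogen on C7 stays in place as the aldehyde hydrogen. C1 and O8 each take up a hydrogen, and C1-O8 drops to a single bond, which turns the ketone into the alcohol `C[C@@H:1]([OH:8])C(F)(F)F`. C1 now bears four different groups, namely methyl, trifluoromethyl, hydroxyl and the former H7, and it is drawn as a stereocentre. The ring and cyano group on one side, and the methyl and trifluoromethyl groups on the other, pass through unchanged. The reaction as drawn is one step, so the question is the height of its saddle point.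

Energies are electronic, at B3LYP-D3(BJ)/def2-SVP; the barrier is counted from the complex of the two partners; each number in a solvent rests on single points at the gas-phase geometries and is set against the gas phase; 0.5 kcal/mol or less counts as about the same. The calculation finds a barrier of 27.7 kcal/mol in the gas phase for this step. For acetonitrile, the conductor-like model lowers the barrier by 0.6 kcal/mol; SMD lowers it by 1.2 kcal/mol. For toluene, the conductor-like model lowers the barrier by 0.3 kcal/mol; SMD lowers it by 0.9 kcal/mol: the first counts as about the same as in the gas phase. Acetonitrile and toluene leave the barrier about where the other does, 0.3 kcal/mol apart, both in the conductor-like model. By charge is meant the IAO charge. The named atoms are C7 and O5 of the alcohol, C1 and O8 of the ketone, and the two hydrogens H7 and H5, and at them H7-C1 and H5-O8 form, H7-C7 and O5-H5 break, C7-O5 rises to a double bond and C1-O8 drops to a single bond. The named atoms bear about as much charge, whatever its sign, at the transition state as at the reactant end of the path. Take 100 steps computed alike whose named atoms bear about as much charge, signs aside, at the transition state: acetonitrile in the conductor-like model lowers the barrier in 47 of them, leaves it about the same in 35 and raises it in 18; this step is among the 47 with the lower barrier; in SMD acetonitrile lowers this step's barrier.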